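Ring to watch in `[CH2:2]=[N+:3]=[N-:9].CC(C)[C:6]#[CH:5]>>CC(C)[C:6]1=[CH:5][CH2:2][N:3]=[N:9]1`: five reacting atoms, with C2, N3 and N9 coming from one molecule and C5 and C6 from the other. The first molecule is diazomethane: C2 is a methylene end, N3 the central nitrogen with the formal plus charge, N9 the terminal nitrogen with the formal minus charge. The second is a terminal alkyne: C5 carries one hydrogen, and C6 carries an isopropyl group, the one substituent next to the reacting atoms. C2-C5 forms, tying the methylene end to the hydrogen-bearing alkyne carbon, and N9-C6 forms, tying the terminal nitrogen to the substituted alkyne carbon. In the same step C2-N3 drops to a single bond and C5-C6 drops from a triple to a double bond. The product is neutral, its formal charges gone, and its new ring has C2 as a methylene carbon between N3 and C5.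

For this reaction's class there is a card (the numbers of one class's reactions, counted together), made from 48 reactions that we computed ourselves; as drawn, each is a 1,3-dipolar cycloaddition of a diazo compound to an alkyne; without exception they pair a diazo compound with a terminal alkyne; of each the card counts the path that bonds the substituted carbon of the alkyne to the nitrogen end of the dipole. What changes across the card's reactions: the group on the diazo carbon and the group on the triple bond; apart from that they are drawn alike. Measured from the separated molecules, every barrier here is an electronic energy at ωB97M-V/def2-TZVP//B3LYP-D3(BJ)/def2-SVP in the gas phase. Eight of ten barriers of the card lie between 11.1 kcal/mol and 18.4 kcal/mol; the median is 15.1 kcal/mol. Estimating each member by the median of all the others gives a mean absolute error of 2.2 kcal/mol, and 44% of the members come out within two kcal/mol. Without this reaction in the count the card's median, its estimate, is 15.1 kcal/mol. This reaction's own calculation finds a barrier of 16.9 kcal/mol. Among the card's barriers this one lies inside the span that holds eight of ten. The estimate stands 1.8 kcal/mol too low, which is about as large as the 2.2 kcal/mol that the card errs by on the mean. At the saddle point, the card has C2-C5 between 2.15 Å and 2.25 Å in eight of ten reactions and estimates 2.21 Å; calculated: 2.24 Å; the card has N9-C6 between 2.30 Å and 2.54 Å in eight of ten reactions and estimates 2.39 Å; calculated: 2.38 Å.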